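`C[C:6](=[CH2:1])[C:7](F)=[CH2:3].FC(F)C[CH:9]=[O:8]`

Question: how does the group on C7 change the barrier of the ring closure between a diene and an aldehyde, and which other quantities change from member to member along with it?

Every diene in the series has a methyl group on C6 and the varied group on C7, the two inner carbons. C1 and C3 are methylene ends: C1 sits beside the methyl-bearing C6, and C3 sits beside C7. The aldehyde `[O:8]=[CH:9]CC(F)F` is common to all four members; C9 is its carbonyl carbon, O8 its oxygen, and its chain ends in a carbon with two fluorines. Drawn for the fluoro member, the reaction is `C[C:6](=[CH2:1])[C:7](F)=[CH2:3].FC(F)C[CH:9]=[O:8]>>C[C:6]1=[C:7](F)[CH2:3][C@H:9](CC(F)F)[O:8][CH2:1]1`. The other three dienes are `C=C(C)C(=C)OC` for the methoxy member, `C=C(C)C(=C)Cl` for the chloro member and `C=C(C)C(=C)C(=O)OC` for the methoxycarbonyl member.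

Two bonds form in each member, C3-C9 and C1-O8, and the reacting atoms form a ring of six atoms at the transition state. As drawn, C7-C6 rises to a double bond, and C3-C7, C6-C1 and C9-O8 each drop to a single bond. C7 is bonded directly to C3 and reaches C1 through C6. Grouped by the atom bonded to C7, the fluoro and chloro members carry a halogen, the methoxy member an oxygen, and the methoxycarbonyl member a carbon that bears two oxygens.

The forecaster reasoned that the barrier would depend on how well the group on C7 could push electron density toward C3. The forecaster expected that the methoxy group would be the strongest donor of the four and would give the lowest barrier. The forecaster judged that chlorine would stabilise positive character at C7 somewhat better than fluorine and that chloro would come below fluoro. The forecaster reasoned that the ester group would pull density out of the diene and should sit highest.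

The level is ωB97M-V/def2-TZVP//B3LYP-D3(BJ)/def2-SVP in the gas phase, the energies are given in electronic energy and a barrier is counted from the separated molecules, unless something else is named. The members are compared by their exo transition states, and the endo ones are left out. On the barriers themselves, the blind forecast that the barriers would rise in the order the methoxy member, the chloro member, the fluoro member and the methoxycarbonyl member holds as far as the calculation tells them apart: in rising order of the barrier in electronic energy above the separated molecules at ωB97M-V/def2-TZVP//B3LYP-D3(BJ)/def2-SVP in the gas phase: the methoxy member, 21.7 kcal/mol; the chloro member, 23.2 kcal/mol, and the methoxycarbonyl member, 23.5 kcal/mol, and the fluoro member, 23.6 kcal/mol, about the same. The calculation finds a range of 1.9 kcal/mol between the lowest and the highest value of the barrier in electronic energy above the separated molecules at ωB97M-V/def2-TZVP//B3LYP-D3(BJ)/def2-SVP in the gas phase in the series.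

Now the reaction energies. Every product keeps the varied group on C7, now on the ring double bond to C6, as in the methoxy product `COC1=C(C)CO[C@H](CC(F)F)C1`. In rising order of the reaction energy in electronic energy between the separate, relaxed molecules of the two sides at ωB97M-V/def2-TZVP//B3LYP-D3(BJ)/def2-SVP in the gas phase: the methoxycarbonyl member, -35.5 kcal/mol; the chloro member, -32.9 kcal/mol; the fluoro member, -30.8 kcal/mol; the methoxy member, -27.6 kcal/mol.

By bond order is meant the Wiberg bond order in the IAO basis, by charge the IAO charge, at B3LYP-D3(BJ)/def2-SVP. What do the two forming bonds look like at the transition state? The transition state is central in all four members. For the new carbon-carbon bond, in rising order of the length of C3-C9 at the transition state: the methoxy member, 1.90 Å; the fluoro member, 2.00 Å, and the chloro member, 2.01 Å, and the methoxycarbonyl member, 2.03 Å, about the same. On the oxygen side of the ring, in rising order of the length of C1-O8 at the transition state: the fluoro member, 2.09 Å, and the methoxycarbonyl member, 2.09 Å, and the chloro member, 2.11 Å, about the same; the methoxy member, 2.22 Å. Comparing the two bonds within one member, at the transition state of the methoxy member, C1-O8 is less advanced than C3-C9. For the halogen members, C3-C9 is further along than C1-O8 at the transition state of the chloro member, and at the transition state of the fluoro member, C3-C9 is further along than C1-O8.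

Now the charges. At the diene end of the new carbon-carbon bond, in rising order of the charge on C3 at the transition state: the methoxy member, -0.35 e, and the fluoro member, -0.34 e, about the same; the chloro member, -0.31 e; the methoxycarbonyl member, -0.28 e. At the aldehyde oxygen the calculation places -0.52 e on O8 at the transition state of the methoxy member and -0.48 e on O8 at the transition state of the fluoro member. Next come -0.47 e on O8 at the transition state of the chloro member and -0.45 e on O8 at the transition state of the methoxycarbonyl member.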